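Start with the groups on the reacting atoms, as drawn here: `C[Si](C)(C)C[C:6](=O)[O:9]/[CH:1]=[CH:5]\[CH:4]=[N:7]\C>>C[Si](C)(C)C[C:6](=O)[N:7](C)/[CH:4]=[CH:5]\[CH:1]=[O:9]`. As drawn, from left to right, this step is a 1,5-shift of an acyl group from oxygen to nitrogen.

What does C6 carry? It is a carbonyl carbon, and besides its carbonyl oxygen it bears a methylene group that ends in a trimethylsilyl group. Neither that methylene nor the silicon is among the atoms whose bonds change. O9 is the ester oxygen, and it links C6 to C1. What sits at the far end of the chain? N7 is the nitrogen of an imine: it carries a methyl group and is doubly bonded to C4. C4 bears one hydrogen and is singly bonded to C5. C5 also bears one hydrogen and is doubly bonded to C1, which carries a hydrogen of its own. You can read the reactant as an enol ester at one end and an imine at the other, joined through the five-atom chain O9, C1, C5, C4, N7. Neither molecule holds a ring, and neither carries a formal charge.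

Which bonds change? At C6, N7-C6 forms and O9-C6 breaks. Along the chain, C1-O9 rises to a double bond and C4-C5 rises to a double bond. C5-C1 drops to a single bond, and N7-C4 drops to a single bond.

What is new in the product? C6 now belongs to an amide, and N7 bears the methyl group, the acyl group and C4. C1 is now an aldehyde carbon, with O9 as its carbonyl oxygen.

Both barriers are electronic energies in the gas phase, counted from the reactant at its lowest located minimum, on geometries from B3LYP-D3(BJ)/def2-SVP. The barrier of this step: 13.7 kcal/mol at B3LYP-D3(BJ)/def2-SVP; 16.7 kcal/mol at ωB97M-V/def2-TZVP; the move, +3.0 kcal/mol. The 64 steps of its class computed alike show +2.3 kcal/mol in the median for that change, eight of ten between +1.1 kcal/mol and +3.1 kcal/mol: this step lies inside that span. Add the class's median to a barrier at B3LYP-D3(BJ)/def2-SVP: in eight of ten or more of these steps the sum lay within 1.2 kcal/mol of the barrier at ωB97M-V/def2-TZVP; on a next step of the class allow for as much. Tried on this step: 16.0 kcal/mol expected, 16.7 kcal/mol found at ωB97M-V/def2-TZVP: off by 0.7 kcal/mol, inside the allowance.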